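`N#C[C@@H](N)[CH2:5][OH:1]`

Bonds to make and break here: H5-H1, C5-H5, O1-H1 and C5-O1, in `N#C[C@@H](N)[CH2:5][OH:1]>>[H][H].N#C[C@@H](N)[CH:5]=[O:1]`. This step is classed by the bonds that change in it: a hydrogen-hydrogen bond forms, a carbon-hydrogen bond breaks, a hydrogen-oxygen bond breaks and a carbon-oxygen single bond becomes a double bond; the other members are steps that start from one molecule, taken from two public data sets and computed anew, that share this pattern. In the steps of one class the same bonds change and the same ones share an atom; the members have at most 9 non-hydrogen atoms.

The reactant is one small neutral molecule, a chain of three carbons with no formal charge on any atom. One end of the chain is the cyano group. The carbon of that group is bonded to a stereocentre, which bears a primary amino group and one hydrogen. The stereocentre is bonded to C5, the other end of the chain. C5 is a methylene carbon: it holds two hydrogens, H5 among them, and the hydroxyl oxygen O1, which carries H1. The amino nitrogen and the hydroxyl oxygen therefore stand on adjacent carbons. H1 and H5 start on adjacent atoms, one on O1 and one on C5, and no second molecule takes part. C5-H5 breaks, O1-H1 breaks, and H5-H1 forms between the two released hydrogens. C5-O1 rises to a double bond. At the saddle point the reacting atoms form a ring of four atoms: C5, O1, H1 and H5. The products are dihydrogen and an aldehyde, in which C5 now bears one hydrogen and O1 bears none.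

Both barriers are electronic energies in the gas phase, counted from the minimum at the reactant end of the path, on geometries from B3LYP-D3(BJ)/def2-SVP. From B3LYP-D3(BJ)/def2-SVP to ωB97M-V/def2-TZVP this step's barrier goes from 96.0 kcal/mol to 97.9 kcal/mol: by +1.9 kcal/mol. That move has a median of +2.6 kcal/mol in its class (106 steps computed alike) and runs from +1.9 kcal/mol to +5.4 kcal/mol in eight of ten: this step lies at the lower edge of that span. A median move of +2.6 kcal/mol is less than the scatter around it: the allowance counts for more than the median; the barrier at ωB97M-V/def2-TZVP of a next step computed alike is estimated by its barrier at B3LYP-D3(BJ)/def2-SVP with the class's median added, give or take 2.8 kcal/mol: of the steps counted, eight of ten or more bear that out. If nothing is added, this step's barrier at B3LYP-D3(BJ)/def2-SVP is 1.9 kcal/mol off the one at ωB97M-V/def2-TZVP; with the median added the sum reads 98.6 kcal/mol and misses by 0.7 kcal/mol: within the allowance. This step is one of the 106 steps counted.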